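`C[N:8](C)C.C=CC[CH2:6][F:9]`

Notes to self on this step. N8 carries three methyl groups. C6 is a methylene carbon with F9 on it, and F9 has no other neighbour. The other neighbour of C6 is a second methylene carbon, and behind that comes the carbon-carbon double bond, which ends the chain.

Drawn out, the step is `C[N:8](C)C.C=CC[CH2:6][F:9]>>C=CC[CH2:6][N+:8](C)(C)C.[F-:9]`. The step drawn here, read from left to right, is a Menshutkin reaction (an amine with an alkyl halide). Two bonds change: N8-C6 forms and C6-F9 breaks. On the right, N8 bears a formal positive charge and F9 stands alone as an anion, so two neutral molecules become two ions. The double bond is drawn the same on both sides.

Before any numbers, I want the reasoning of a forecaster who saw only the structures. The forecaster reasoned that everything would turn on the leaving group. The forecaster argued that fluoride would be a very reluctant leaving group. It thought the carbon-fluorine bond short and strong, and it reasoned that stretching this bond would not come cheap. The forecaster expected a late transition state because the leaving group would be poor and the ion pair would gain little stabilisation over the neutral complex. The carbon-fluorine bond should already be considerably lengthened there, and the nitrogen-carbon bond should be well on its way. The forecaster assumed that the two bonds would change in step, with neither leading. The forecaster pictured a path in one stage through one transition state, with no intermediate.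

Now the calculation. The level is B3LYP-D3(BJ)/ma-def2-SVP (with p functions on hydrogen) in a conductor-like polarizable continuum model of acetonitrile and the energies are given in electronic energy, unless something else is named; a barrier is counted from the complex of the two partners; the geometries were optimised in that medium too. Bond orders are Wiberg bond orders in the IAO basis.

The atoms to watch along the path are N8, C6 and F9. 4% into the stretch of the path in which the bonds change, the electronic energy at B3LYP-D3(BJ)/ma-def2-SVP (with p functions on hydrogen) in a conductor-like polarizable continuum model of acetonitrile stands at 7.1 kcal/mol above the complex of the two partners; N8-C6 is 2.52 Å long (bond order 0.05), C6-F9 is 1.48 Å long (0.76).

Where does the transition state lie? The transition state lies at 47% of the stretch of the path in which the bonds change. For the climb to it, the calculation puts down a barrier in electronic energy above the complex of the two partners at ωB97M-V/def2-TZVP//B3LYP-D3(BJ)/ma-def2-SVP (with p functions on hydrogen) in a conductor-like polarizable continuum model of acetonitrile that comes to 26.6 kcal/mol. Beside it stands a barrier in electronic energy above the complex of the two partners at B3LYP-D3(BJ)/ma-def2-SVP (with p functions on hydrogen) in a conductor-like polarizable continuum model of acetonitrile that comes to 20.7 kcal/mol. The blind forecast of 33.0 kcal/mol for the barrier in electronic energy above the complex of the two partners at B3LYP-D3(BJ)/ma-def2-SVP (with p functions on hydrogen) in a conductor-like polarizable continuum model of acetonitrile was 12.3 kcal/mol too high.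

On the position of the saddle point, the blind forecast that the transition state would be late does not hold: judged by how far the bond changes have come at the transition state, 50% on average (under 40% early, over 60% late), the transition state is central; the per cent of the stretch says where it lies on the way, which is another measure.

Do the two bonds change together or one after the other? The blind forecast that the two bonds would change together along the path is left without a verdict here.

Next, the shape of the path: the forecast that the path would run in one stage holds: the path has a single stage.

Back to the same two bonds, N8-C6 and C6-F9. 49% into the stretch of the path in which the bonds change, the electronic energy at B3LYP-D3(BJ)/ma-def2-SVP (with p functions on hydrogen) in a conductor-like polarizable continuum model of acetonitrile stands at 20.6 kcal/mol above the complex of the two partners; N8-C6 is 2.12 Å long (bond order 0.40), C6-F9 is 1.94 Å long (0.35).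

The point at 49% of that stretch is not the path's end: its energy stands 29.8 kcal/mol above the minimum at the product end of the path. The step closes with a reaction energy of -9.2 kcal/mol in electronic energy between the minima at the two ends of the path at B3LYP-D3(BJ)/ma-def2-SVP (with p functions on hydrogen) in a conductor-like polarizable continuum model of acetonitrile. At this level, the ion pair gains more stabilisation over the neutral complex than the forecaster expected.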